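I start with the bonds, reading them off `C[Si](C)(C)[C:6]1=[CH:9][CH2:7]C[CH2:8]1>>C[Si](C)(C)[C:6]1=[CH:8]C[CH:7]=[CH:9]1.[H][H]`. H7-H8 forms. H7-C7 breaks. C8-H8 breaks. That makes one new bond and two lost ones, and all three involve the same two hydrogens, H7 and H8.

As drawn, from left to right, this step is a loss of dihydrogen from a five-membered ring (a 1,4-elimination across the ring).

Now the ring. It has five atoms. Going round it, I pass C6, C9, C7, a methylene carbon and C8, and then I am back at C6. The trimethylsilyl group stands on C6. In the reactant the double bond is C6-C9. H7 sits on C7 and H8 sits on C8. C7 and C8 are not bonded to each other. The methylene carbon lies between them on one side, and C9 and C6 lie between them on the other. For H7-H8 to form, H7 has to reach H8 across that ring.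

Next, the carbon skeleton. C7-C9 rises to a double bond. C6-C8 rises to a double bond. C9-C6 drops to a single bond. I check that by atom. C7 and C8 each give up a hydrogen and each end up in a double bond. C6 keeps one double bond, but to C8 in place of C9. C9 keeps one too, to C7 in place of C6. The methylene carbon takes no part, and the trimethylsilyl group stays on C6. What comes out is the ring `C[Si](C)(C)C1=CCC=C1`, with two double bonds, and dihydrogen, `[H][H]`.

That settles what has to change. Three things stay open. Where on the path does the transition state lie? How high is the barrier? And do H7-C7 and C8-H8 change one after the other, or together?

To follow the path I need energies. From here on, the level is B3LYP-D3(BJ)/def2-SVP in the gas phase and the energies are given in electronic energy, unless something else is named; a barrier is counted from the minimum at the reactant end of the path. And by bond order is meant the Wiberg bond order in the IAO basis.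

I watch three contacts: H7-H8, H7-C7 and C8-H8. I take each one's distance and bond order, and I begin near the start of the stretch where they change. 8% into the stretch of the path in which the bonds change, the electronic energy at B3LYP-D3(BJ)/def2-SVP in the gas phase stands at 31.8 kcal/mol above the minimum at the reactant end of the path; H7-H8 is 1.49 Å long (bond order 0.06), H7-C7 is 1.24 Å long (0.84), C8-H8 is 1.23 Å long (0.84).

Now the top of the climb. Where is it? The transition state lies at 41% of the stretch of the path in which the bonds change. Judged by how far the bond changes have come, the transition state is central.

How high is it? The calculation gives a 60.5 kcal/mol barrier in electronic energy above the minimum at the reactant end of the path at B3LYP-D3(BJ)/def2-SVP in the gas phase. Beside it stands a 64.2 kcal/mol barrier in electronic energy above the minimum at the reactant end of the path at ωB97M-V/def2-TZVP//B3LYP-D3(BJ)/def2-SVP in the gas phase.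

That leaves the two breaking bonds. I take them as a pair. Along the path H7-C7 and C8-H8 change together. H7-C7 and C8-H8 are about equally far along at the transition state. I want the pair in numbers as well, and the new bond beside them. H7-C7 reaches half of its change at 36% of the stretch of the path in which the bonds change, and C8-H8 reaches half of its change at 37% of that stretch. H7-H8 reaches half of its change at 42% of that stretch.

What about the shape of the whole path? The path has a single stage.

I walk on along the path and look again at the same three contacts, H7-H8, H7-C7 and C8-H8, with the two hydrogens now in view as a pair. 50% into the stretch of the path in which the bonds change, the electronic energy at B3LYP-D3(BJ)/def2-SVP in the gas phase stands at 59.3 kcal/mol above the minimum at the reactant end of the path; H7-H8 is 0.91 Å long (bond order 0.63), H7-C7 is 1.68 Å long (0.27), C8-H8 is 1.67 Å long (0.28). The point at 50% of that stretch is not the path's end: its energy stands 28.0 kcal/mol above the minimum at the product end of the path. The step as drawn comes with a reaction energy of 31.3 kcal/mol in electronic energy between the minima at the two ends of the path at B3LYP-D3(BJ)/def2-SVP in the gas phase.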